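Begin with the drawing, and with nothing beyond it: `C/[CH:8]=[CH:3]\[CH:7]=[CH2:1].C[C:6]#[C:9]C#N>>C[C@H:8]1[CH:3]=[CH:7][CH2:1][C:6](C)=[C:9]1C#N`. At one end of the diene, C8 carries a methyl group; at the other end, C1 is a bare methylene end. C3 and C7, between them, carry only hydrogen. In the alkyne, C6 carries a methyl group and C9 carries the cyano group. As drawn, from left to right, this step is a Diels-Alder reaction with an alkyne as the dienophile. Two bonds form, C1-C6 and C8-C9. C1-C7 and C3-C8 each drop to a single bond, C6-C9 drops from a triple to a double bond, and C7-C3 rises to a double bond. The product contains a ring of six atoms.

What remains open cannot be read from these lines. How high is the saddle point between the two ends? Above which starting point is that height counted? Does the figure stay put when the method changes? Before any figure can be trusted, its terms have to be known. The level is ωB97M-V/def2-TZVP//B3LYP-D3(BJ)/def2-SVP in the gas phase, the energies are given in electronic energy and a barrier is counted from the separated molecules, unless something else is named. On those terms, the step has a barrier that comes to 27.5 kcal/mol in electronic energy above the separated molecules at ωB97M-V/def2-TZVP//B3LYP-D3(BJ)/def2-SVP in the gas phase.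

Is there a second place to begin? The same saddle point also has a barrier that comes to 28.7 kcal/mol in electronic energy above the complex of the two partners at ωB97M-V/def2-TZVP//B3LYP-D3(BJ)/def2-SVP in the gas phase. How far apart do the two starting points lie? Counted from the complex of the two partners the barrier in electronic energy at B3LYP-D3(BJ)/def2-SVP in the gas phase is 1.8 kcal/mol higher than counted from the separated molecules. The depth of the complex is no sharp number here: in a double-zeta basis close partners borrow each other's basis functions, and that lowers both the complex and the transition state by a few kcal/mol against the separated molecules.

The next thing to test is the method, with the structures held fixed. What does each method make of the same saddle point? One set of structures, the saddle point and the minima on both sides as optimised at B3LYP-D3(BJ)/def2-SVP, gives a barrier in electronic energy above the separated molecules in the gas phase of 21.7 kcal/mol at B3LYP-D3(BJ)/def2-SVP, 20.5 kcal/mol at B3LYP-D3(BJ)/6-31G(d), 24.0 kcal/mol at B3LYP-D3(BJ)/def2-TZVP, 28.4 kcal/mol at ωB97X-D/def2-TZVP and 27.5 kcal/mol at ωB97M-V/def2-TZVP. A sceptic also wants each result set against the method that produced the geometries. Take the first comparison: with B3LYP-D3(BJ)/def2-SVP as the reference, B3LYP-D3(BJ)/6-31G(d)//B3LYP-D3(BJ)/def2-SVP gives a barrier, counted from the separated molecules, that is 1.2 kcal/mol lower, in electronic energy in the gas phase. Next comes the second comparison: with B3LYP-D3(BJ)/def2-SVP as the reference, B3LYP-D3(BJ)/def2-TZVP//B3LYP-D3(BJ)/def2-SVP gives a barrier, counted from the separated molecules, that is 2.3 kcal/mol higher, in electronic energy in the gas phase. The third comparison brings in another functional: with B3LYP-D3(BJ)/def2-SVP as the reference, ωB97X-D/def2-TZVP//B3LYP-D3(BJ)/def2-SVP gives a barrier, counted from the separated molecules, that is 6.7 kcal/mol higher, in electronic energy in the gas phase.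

One question is left: where does the step lead? The path has a -60.3 kcal/mol reaction energy in electronic energy between the minima at the two ends of the path at B3LYP-D3(BJ)/def2-SVP in the gas phase. The step also has a -63.1 kcal/mol reaction energy in electronic energy between the minima at the two ends of the path at ωB97M-V/def2-TZVP//B3LYP-D3(BJ)/def2-SVP in the gas phase.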